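Which bonds have to be made and broken to get from left to right in `CC(=O)N(C)[C:5](=[CH2:8])[CH-:9][N+:1]#[C:2]C>>CC(=O)N(C)[C:5]1=[CH:9][N:1]=[C:2](C)[CH2:8]1`?

The step drawn here, read from left to right, is a 1,5-electrocyclisation of a C-vinyl nitrile ylide.

You need one new bond, C2-C8, and it closes the ring. Is any bond lost outright? No: no atom leaves its partner, and the other changes in the drawing are changes of order. C5-C8 drops to a single bond, C9-C5 rises to a double bond, and C2-N1 is triple as drawn on the left and double as drawn on the right.

What is the molecule on the left? It is an open chain with two formal charges. N1 carries the positive charge and C9, a carbon with one hydrogen between N1 and C5, carries the negative one. What sits at the reacting atoms? C2 bears a methyl group, and C8 is a methylene end. C5 bears an amide nitrogen, which carries a methyl group and an acetyl group of its own. And the molecule on the right? It is a neutral five-membered ring of one nitrogen and four carbons, with the amide group and a methyl group as its substituents.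

By reaction energy is meant the difference between the reactant and the product, each at its lowest located minimum; all energies are electronic energies in the gas phase; both levels are run on one set of geometries, from B3LYP-D3(BJ)/def2-SVP.

From B3LYP-D3(BJ)/def2-SVP to B3LYP-D3(BJ)/def2-TZVP this step's reaction energy goes from -44.1 kcal/mol to -42.6 kcal/mol: the reaction energy shifts by +1.5 kcal/mol.

For this class (99 counted steps), the shift has a median of +1.2 kcal/mol, eight of ten from +0.6 kcal/mol to +1.9 kcal/mol; this step, one of those counted, lies inside that span.

With a further step of this class in hand, the estimate of the reaction energy at B3LYP-D3(BJ)/def2-TZVP is the value at B3LYP-D3(BJ)/def2-SVP plus 1.2 kcal/mol; 0.7 kcal/mol is the margin (how far that span reaches from its median); the margin is on the shift between the two levels alone, not on how accurate either level is.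

This step by the rule: -44.1 kcal/mol plus 1.2 kcal/mol comes to -42.9 kcal/mol, where B3LYP-D3(BJ)/def2-TZVP gives -42.6 kcal/mol; the two values lie 0.3 kcal/mol apart, inside the margin. With the geometries unchanged, a better level, ωB97M-V/def2-TZVP, gives this step a reaction energy of -52.1 kcal/mol.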